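The forecaster pictured a single step for `c1cc(ccc1-c1cc(C#N)[c:8](nc1)[O-:6])-c1ccccc1.[CH3:1][Br:9]>>[CH3:1][O:6][c:8]1c(cc(cn1)-c1ccc(-c2ccccc2)cc1)C#N.[Br-:9]`: O6 would attack C1 from the back and bromide would leave.

The step is a halide displacement at carbon by an aryloxide.

Reading the drawing: the substrate is `c1cc(ccc1)-c1ccc(-c2cn[c:8]([O-:6])c(c2)C#N)cc1` and the bromomethane is `[CH3:1][Br:9]`. O6 carries the formal negative charge and stands on C8, a ring carbon bonded to the ring nitrogen and to the carbon bearing the cyano group. C1 is a methyl carbon bonded to Br9. O6-C1 forms and C1-Br9 breaks, giving `C(#N)c1c(ncc(c1)-c1ccc(-c2ccccc2)cc1)OC` and `[Br-]`.

The forecaster judged the anion to be the main issue. It reasoned that the charge on O6 would be spread into the ring nitrogen, the cyano group and the biaryl system. The forecaster concluded that this would be a weak anion, with a basicity not far above that of bromide. The reaction should then be only mildly downhill, and a genuine central barrier should remain. The forecaster expected that barrier to lie below the one for bromide exchange on bromomethane, since the new carbon-oxygen bond should give some driving force. The free energy correction should be small, with the tighter transition state adding a little.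

For the geometry, a weak anion and a mild driving force should mean a clearly stretched C1-Br9 bond at the saddle point. The forecaster reasoned that a delocalised oxygen would have to come close before it could push out bromide, and that O6-C1 would stay well above a normal ether length.

Now the calculation. The energies and structures are those of a neural network potential named OrbMol v2. Barriers start from the complex of the two partners, in gas-phase free energy (low modes treated after Grimme, 298 K, 1 atm), unless noted.

The computation shows a barrier of 16.8 kcal/mol. The blind forecast of 15.0 kcal/mol for the barrier lay 1.8 kcal/mol too low. One starting conformer lies behind the barrier.

Next, the electronic picture of the saddle point. GFN2-xTB gave charges and Wiberg bond orders. The transition state has an O6-C1 bond order of 0.33 at the saddle, a C1-Br9 bond order of 0.56 and a C8-O6 bond order of 1.43. As for the two partners, the substrate has given up charge at the transition state, and the bromomethane has taken up charge at the saddle point.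

That leaves the geometry. For the bond to bromine, the optimised structures have C1-Br9 measuring 1.96 Å at the reactant end and a C1-Br9 distance of 2.42 Å at the saddle point. The forecast of 2.37 Å for C1-Br9 turned out 0.05 Å too short. The new bond to oxygen shows an O6-C1 separation of 1.46 Å at the product end and an O6-C1 distance of 1.99 Å in the transition structure. The guess of 1.97 Å for O6-C1 turned out 0.02 Å too short. The potential was fitted to ωB97M-V with def2-TZVPD.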